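How high is the barrier of this step, when one saddle point can be quoted as so many different numbers?

Start with the drawing: `CC(=O)Oc1ccc([C:4]#[N+:3][S-:5])cc1.Br[C:8]#[CH:6]>>CC(=O)Oc1ccc(-[c:4]2[n:3][s:5][c:8](Br)[cH:6]2)cc1`. On the left, C4 carries an aryl ring that bears an ester group, and C4 is joined to N3, which is joined to S5. In the other molecule, C8 carries the bromine and C6 carries the hydrogen. The two new bonds are C4-C6 and S5-C8. The product holds a five-membered ring.

The step drawn here, read from left to right, is a 1,3-dipolar cycloaddition of a nitrile sulfide to an alkyne.

The forecaster thought the nitrile sulfide would be a fragile dipole. It reasoned that the step would be early and easy on an activated alkyne. The forecaster thought the bromine would lower the barrier a little. The forecaster reasoned that two pi bonds would be traded for two sigma bonds. It reasoned that a high-energy dipole would become an aromatic heterocycle. That trade should make the reaction energy negative.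

To put numbers on it, barriers are counted from the separated molecules; unless something else is named they are given in electronic energy, in the gas phase, at ωB97M-V/def2-TZVP//B3LYP-D3(BJ)/def2-SVP. The calculation arrives at a barrier in electronic energy above the separated molecules at ωB97M-V/def2-TZVP//B3LYP-D3(BJ)/def2-SVP in the gas phase that comes to 11.9 kcal/mol. The blind forecast of 10.0 kcal/mol for the barrier in electronic energy above the separated molecules at ωB97M-V/def2-TZVP//B3LYP-D3(BJ)/def2-SVP in the gas phase lies 1.9 kcal/mol under the calculated value and counts as a hit.

Now climb the ladder of energies. It starts with a barrier in electronic energy with zero-point energy above the separated molecules at ωB97M-V/def2-TZVP//B3LYP-D3(BJ)/def2-SVP in the gas phase that comes to 12.2 kcal/mol. Its next rung is a barrier in enthalpy above the separated molecules at ωB97M-V/def2-TZVP//B3LYP-D3(BJ)/def2-SVP in the gas phase that comes to 11.9 kcal/mol. Beyond that stands a barrier in free energy (harmonic, 1 atm) above the separated molecules at ωB97M-V/def2-TZVP//B3LYP-D3(BJ)/def2-SVP in the gas phase that comes to 22.9 kcal/mol. The rung after it holds a barrier in free energy (low modes after Grimme, 1 atm) above the separated molecules at ωB97M-V/def2-TZVP//B3LYP-D3(BJ)/def2-SVP in the gas phase that comes to 23.8 kcal/mol.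

A standard state is the reference at which each molecule is counted, and for molecules in a liquid that reference is a fixed concentration. On the molar reference, the harmonic route yields a barrier in free energy (harmonic, 1 M) above the separated molecules at ωB97M-V/def2-TZVP//B3LYP-D3(BJ)/def2-SVP in the gas phase that comes to 21.0 kcal/mol, and the low-mode route yields a barrier in free energy (low modes after Grimme, 1 M) above the separated molecules at ωB97M-V/def2-TZVP//B3LYP-D3(BJ)/def2-SVP in the gas phase that comes to 21.9 kcal/mol.

Now hold the geometries still and change the method: keeping the structures of the saddle point and of the minima on both sides as B3LYP-D3(BJ)/def2-SVP gave them, the barrier in electronic energy above the separated molecules in the gas phase is 8.1 kcal/mol at B3LYP-D3(BJ)/def2-SVP, 8.0 kcal/mol at B3LYP-D3(BJ)/6-31G(d), 13.7 kcal/mol at M06-2X/def2-TZVP, 14.2 kcal/mol at ωB97X-D/def2-TZVP and 11.9 kcal/mol at ωB97M-V/def2-TZVP. Taken one at a time, going from B3LYP-D3(BJ)/def2-SVP to B3LYP-D3(BJ)/6-31G(d)//B3LYP-D3(BJ)/def2-SVP, in electronic energy in the gas phase, moves the barrier, counted from the separated molecules, by 0.1 kcal/mol, which counts as about the same. Next, going from B3LYP-D3(BJ)/def2-SVP to M06-2X/def2-TZVP//B3LYP-D3(BJ)/def2-SVP, in electronic energy in the gas phase, raises the barrier, counted from the separated molecules, by 5.6 kcal/mol. In turn, going from B3LYP-D3(BJ)/def2-SVP to ωB97X-D/def2-TZVP//B3LYP-D3(BJ)/def2-SVP, in electronic energy in the gas phase, raises the barrier, counted from the separated molecules, by 6.1 kcal/mol.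

Solvent models come last. Going from the gas phase to a conductor-like polarizable continuum model of acetonitrile at B3LYP-D3(BJ)/def2-SVP, in electronic energy, raises the barrier, counted from the separated molecules, by 2.1 kcal/mol, and going from the gas phase to the SMD (solvation model based on density) continuum model of acetonitrile at B3LYP-D3(BJ)/def2-SVP, in electronic energy, raises the barrier, counted from the separated molecules, by 1.6 kcal/mol. Then going from the gas phase to a conductor-like polarizable continuum model of toluene at B3LYP-D3(BJ)/def2-SVP, in electronic energy, raises the barrier, counted from the separated molecules, by 1.1 kcal/mol, and going from the gas phase to the SMD (solvation model based on density) continuum model of toluene at B3LYP-D3(BJ)/def2-SVP, in electronic energy, raises the barrier, counted from the separated molecules, by 1.4 kcal/mol.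

Where does the step lead? The path has a -83.0 kcal/mol reaction energy in electronic energy between the minima at the two ends of the path at ωB97M-V/def2-TZVP//B3LYP-D3(BJ)/def2-SVP in the gas phase. It also shows a -75.4 kcal/mol reaction energy in electronic energy between the minima at the two ends of the path at B3LYP-D3(BJ)/def2-SVP in the gas phase. The step has a -90.5 kcal/mol reaction energy in electronic energy between the separate, relaxed molecules of the two sides at ωB97M-V/def2-TZVP//B3LYP-D3(BJ)/def2-SVP in the gas phase. The blind forecast of -62.0 kcal/mol for the reaction energy in electronic energy between the separate, relaxed molecules of the two sides at ωB97M-V/def2-TZVP//B3LYP-D3(BJ)/def2-SVP in the gas phase lies 28.5 kcal/mol over the calculated value.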